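Notes to self: the ring to keep in view is the one at the saddle point of `C/[CH:3]=[CH:6]/[CH:9]=[CH2:5].c1cncc(C[CH:4]=[O:8])c1>>C[C@@H:3]1[CH:6]=[CH:9][CH2:5][O:8][C@@H:4]1Cc1cccnc1`, where the reacting atoms form a ring of six: C3, C6, C9, C5, O8 and C4. The saddle point is the endo one.

The step drawn here, read from left to right, is a hetero-Diels-Alder reaction of a diene with a heterodienophile.

Reading the structures: the diene `[CH2:5]=[CH:9]/[CH:6]=[CH:3]/C` has a methyl group on C3 and a methylene end at C5. The aldehyde `[O:8]=[CH:4]Cc1cccnc1` brings C4 and O8, with a pyridine ring hanging from C4 through a methylene link. Two bonds form, C3-C4 and C5-O8. C6-C9 rises to a double bond. C3-C6 drops to a single bond, and so does C9-C5. C4-O8 drops to a single bond too. In the product `C[C@@H:3]1[CH:6]=[CH:9][CH2:5][O:8][C@@H:4]1Cc1cccnc1`, C3 carries the methyl group and C4 carries the pyridine arm, with oxygen as a ring member.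

The saddle point and the minima on both sides were optimised at B3LYP-D3(BJ)/def2-SVP. Every other level below is a single point on those structures. Two things are open. How high is the barrier at each level? And what does each level give for the reaction energy?

Convention for these notes: energies are given in electronic energy at B3LYP-D3(BJ)/def2-SVP in the gas phase and a barrier is counted from the separated molecules, unless something else is named.

On the optimised structures the calculation finds a barrier of 17.2 kcal/mol above the separated molecules, in electronic energy at B3LYP-D3(BJ)/def2-SVP in the gas phase. Next to it stands a reaction energy that comes to -26.3 kcal/mol between the separate, relaxed molecules of the two sides, in electronic energy at B3LYP-D3(BJ)/def2-SVP in the gas phase.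

First single point: the calculation arrives at a barrier of 29.4 kcal/mol above the separated molecules, in electronic energy at B3LYP/6-31G(d)//B3LYP-D3(BJ)/def2-SVP in the gas phase. For the two sides of the step there is a reaction energy that comes to -17.8 kcal/mol between the separate, relaxed molecules of the two sides, in electronic energy at B3LYP/6-31G(d)//B3LYP-D3(BJ)/def2-SVP in the gas phase. Going from B3LYP-D3(BJ)/def2-SVP to B3LYP/6-31G(d)//B3LYP-D3(BJ)/def2-SVP, in electronic energy in the gas phase, raises the barrier, counted from the separated molecules, by 12.2 kcal/mol.

Second single point, under another name: the step has a barrier of 19.5 kcal/mol above the separated molecules, in electronic energy at PBE0-D3(BJ)/def2-TZVP//B3LYP-D3(BJ)/def2-SVP in the gas phase. Its two sides are separated by a reaction energy that comes to -28.6 kcal/mol between the separate, relaxed molecules of the two sides, in electronic energy at PBE0-D3(BJ)/def2-TZVP//B3LYP-D3(BJ)/def2-SVP in the gas phase. Going from B3LYP-D3(BJ)/def2-SVP to PBE0-D3(BJ)/def2-TZVP//B3LYP-D3(BJ)/def2-SVP, in electronic energy in the gas phase, raises the barrier, counted from the separated molecules, by 2.3 kcal/mol.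

The last two single points share a name and differ in basis set, so I take them as a pair. The first of the pair has a barrier of 20.4 kcal/mol above the separated molecules, in electronic energy at ωB97X-D/def2-SVP//B3LYP-D3(BJ)/def2-SVP in the gas phase. Its two sides show a reaction energy that comes to -32.2 kcal/mol between the separate, relaxed molecules of the two sides, in electronic energy at ωB97X-D/def2-SVP//B3LYP-D3(BJ)/def2-SVP in the gas phase. Going from B3LYP-D3(BJ)/def2-SVP to ωB97X-D/def2-SVP//B3LYP-D3(BJ)/def2-SVP, in electronic energy in the gas phase, raises the barrier, counted from the separated molecules, by 3.2 kcal/mol.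

The second of the pair has a barrier of 25.1 kcal/mol above the separated molecules, in electronic energy at ωB97X-D/def2-TZVP//B3LYP-D3(BJ)/def2-SVP in the gas phase. Its two sides show a reaction energy that comes to -25.1 kcal/mol between the separate, relaxed molecules of the two sides, in electronic energy at ωB97X-D/def2-TZVP//B3LYP-D3(BJ)/def2-SVP in the gas phase. Going from B3LYP-D3(BJ)/def2-SVP to ωB97X-D/def2-TZVP//B3LYP-D3(BJ)/def2-SVP, in electronic energy in the gas phase, raises the barrier, counted from the separated molecules, by 7.9 kcal/mol.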